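`CC(C)(C)[S:7][O:2][CH2:8][C:1]#[C:9]C1CC1`

C9-S7 has to be made and C8-O2 has to be broken in `CC(C)(C)[S:7][O:2][CH2:8][C:1]#[C:9]C1CC1>>CC(C)(C)[S@:7](=[O:2])[C:9](C1CC1)=[C:1]=[CH2:8]`. The step drawn here, read from left to right, is a [2,3]-sigmatropic rearrangement of a propargylic sulfenate to an allenyl sulfoxide.

What is the molecule on the left? A tert-butyl group stands on the sulfur S7, and S7 is singly bonded to O2. O2 is joined to the methylene carbon C8, which carries two hydrogens and is bonded to C1. C1 and C9 share a triple bond. C1 has no substituent beyond its two carbon neighbours, and C9 bears a cyclopropyl ring of three carbons. On this side S7 and C9 stand apart, with O2, C8 and C1 between them.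

What does the molecule on the right hold? C1-C8 rises to a double bond, and C9-C1 is drawn double in place of triple. C9, C1 and C8 form an allene, with C1 at its centre and C8 as a methylene end.

What has become of the sulfur? O2-S7 rises to a double bond, and O2 is bonded to S7 alone. S7 carries the tert-butyl group, O2 and C9, and the drawing gives this sulfur a defined configuration.

The comparison is of electronic energies in the gas phase; one set of geometries, optimised at B3LYP-D3(BJ)/def2-SVP, serves both levels; by reaction energy is meant the difference between the reactant and the product, each at its lowest located minimum. From M06-2X/def2-TZVP to ωB97M-V/def2-TZVP this step's reaction energy goes from -1.2 kcal/mol to -3.8 kcal/mol: a shift of -2.6 kcal/mol. Within the class, over 138 counted steps, shifts run from -3.4 kcal/mol to -1.9 kcal/mol in eight cases of ten, with a median of -2.6 kcal/mol; this step is among those counted and lies inside that span. As to a further step of the class, take 2.6 kcal/mol off its reaction energy at M06-2X/def2-TZVP to estimate the one at ωB97M-V/def2-TZVP, allowing 0.8 kcal/mol (how far that span reaches from its median); it is the shift's spread that the margin measures: how near either level comes to the true value is another matter. Worked on this step, -1.2 kcal/mol less 2.6 kcal/mol makes -3.8 kcal/mol: the value at ωB97M-V/def2-TZVP, to the tenth; the rule aside, 2.6 kcal/mol separates the value at M06-2X/def2-TZVP from the value at ωB97M-V/def2-TZVP.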